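Two methyl groups sit on one end of the alkene and plain hydrogens on the other: that is the first thing I read in `Clc1cccc([N:7]=[N+:5]=[N-:9])c1.C[C:1](C)=[CH2:2]>>C[C:1]1(C)[N:9]=[N:5][N:7](c2cccc(Cl)c2)[CH2:2]1`. C1 is the carbon with the two methyl groups, and C2 is the methylene end with its two hydrogens. On the other partner, `[N-:9]=[N+:5]=[N:7]c1cccc(Cl)c1`, the three azide nitrogens run in a chain: N7, N5, N9. N7 carries the aryl ring, a benzene ring with a chlorine meta to that nitrogen. N5 is the central atom with the formal plus charge, and N9 is the open end of the chain with the formal minus charge. The alkene `C=C(C)C` has no formal charges.

Now the product, `C[C:1]1(C)[CH2:2][N:7](c2cccc(Cl)c2)[N:5]=[N:9]1`. Walk round its ring: C1, N9, N5, N7, C2 and back to C1. That makes five atoms, three of them nitrogen. Each end of the azide chain has picked up a carbon: N7 holds C2, and N9 holds C1. So N7-C2 forms and N9-C1 forms in the same step. C2-C1 drops to a single bond, and N7-N5 drops to a single bond as well. N5 and N9 are drawn doubly bonded on both sides of the arrow. The formal charges are gone from the product as drawn. N7 ends up with three single bonds, to the aryl ring, N5 and C2. C1 ends up with four neighbours: two methyl groups, C2 and N9. For anyone making these rings, this is a plain addition: two molecules in, one out, nothing left over. At the saddle point the reacting atoms form a ring of five atoms.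

Energies are electronic, at B3LYP-D3(BJ)/def2-SVP; the barrier is counted from the complex of the two partners; each number in a solvent rests on single points at the gas-phase geometries and is set against the gas phase; 0.5 kcal/mol or less counts as about the same. The calculation gives the step a barrier of 21.6 kcal/mol in the gas phase. The two methyl groups stay on C1 and the aryl ring stays on N7 from start to product. In acetonitrile the conductor-like model raises the barrier by 0.2 kcal/mol and SMD lowers it by 1.1 kcal/mol: the first counts as about the same as in the gas phase. In toluene the conductor-like model raises the barrier by 0.2 kcal/mol and SMD lowers it by 1.6 kcal/mol: the first counts as about the same as in the gas phase. The chlorine stays on its ring carbon throughout. Acetonitrile and toluene leave the barrier about where the other does, 0.0 kcal/mol apart, both in the conductor-like model. Charges are IAO charges. The labelled atoms are the azide nitrogens N7, N5 and N9 and the alkene carbons C1 and C2: at them N7-C2 and N9-C1 form, and N7-N5 and C2-C1 drop to single bonds. At the transition state the labelled atoms bear 0.30 e less charge, signs aside, than at the reactant end of the path. In every 100 steps computed alike whose labelled atoms bear over 0.10 e less charge, signs aside, at the transition state, acetonitrile in the conductor-like model lowers the barrier in 31, raises it in 34 and leaves it about the same in 35: this step belongs to the 35 with about the same barrier; in SMD acetonitrile lowers this step's barrier.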